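Picture yourself in the forecaster's seat. What could it see? Only the drawn reaction, `C[N:5]=[CH2:7].C/N=[CH:6]\[CH3:3]>>CN=[C:6]=[CH2:3].C[NH:5][CH3:7]`, the list of bonds that change, and the method to be used. What could it not see? Any number from the calculation.

Read the structures yourself before we listen to it. The two reactants are `C[N:5]=[CH2:7]` and `C/N=[CH:6]\[CH3:3]`. The second one gives up two hydrogens: H3-C3 breaks and H6-C6 breaks. The other reactant takes them up: C7-H3 forms and N5-H6 forms. The products are `CN=[C:6]=[CH2:3]` and `C[NH:5][CH3:7]`. How many atoms take part? Six, namely C3, H3, C7, N5, H6 and C6, and they form a ring at the transition state.

Now the reasoning from the structures alone. The forecaster pictured both hydrogens in flight at once inside that ring. The forecaster reasoned that making the cumulated product would cost more than the reduction of the other imine gives back. The products should therefore lie above the reactants, and the transition state was expected to be late. On the barrier, the forecaster held that moving a pair of hydrogens between neutral closed-shell partners should be intrinsically costly, because two sigma bonds would have to stretch while the new pi system would be only partly there. It thought that the nitrogen acceptor would soften this somewhat, but that the unfavourable energy balance would push the barrier back up. From the late saddle point it inferred that C7-H3 should already be fairly short. H6-C6 was expected to be stretched, with H6 expected to sit closer to nitrogen than to carbon.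

Then the calculation. Begin with the geometry of the ring, where the calculation gives C7-H3 at 1.44 Å and N5-H6 at 1.15 Å and H3-C3 at 1.33 Å and H6-C6 at 1.52 Å at the transition state. How far has each bond come? A word on definitions: charges are IAO charges and bond orders are Wiberg bond orders in the IAO basis, at B3LYP-D3(BJ)/def2-SVP on the data set's geometries. For the hydrogen that goes to carbon, H3-C3 has made 45% of its change in bond order at the transition state, and C7-H3 has made 44% of its change in bond order. For the hydrogen that goes to nitrogen, H6-C6 has made 70% of its change in bond order, and N5-H6 has made 68% of its change in bond order. Setting the two breaking bonds side by side, H6-C6 is further along than H3-C3 at the transition state. For the two forming bonds, at the transition state, C7-H3 is less advanced than N5-H6. Over the whole ring, the four forming and breaking bonds have made 57% of their change in bond order on average at the transition state.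

Next you need energies, and with them a convention: the level is B3LYP-D3/TZVP in the gas phase and the energies are given in electronic energy, unless something else is named; a barrier is counted from the separate reactants, each as the data set optimised it on its own. The energies are the RGD1 data set's own, at B3LYP-D3/TZVP; the set assigned the saddle point to this reaction with a trained classifier and reports no path followed from it at a DFT level; bond orders and charges are ours, at B3LYP-D3(BJ)/def2-SVP on the data set's geometries. How high is the saddle point? The calculation gives a barrier of 57.2 kcal/mol in electronic energy at B3LYP-D3/TZVP in the gas phase (above the separate reactants, each as the data set optimised it on its own). Where do the products lie? The calculation gives a reaction energy of 7.0 kcal/mol in electronic energy at B3LYP-D3/TZVP in the gas phase (between the molecules of the two sides, each as the data set optimised it on its own). For the back reaction the calculation gives a 50.2 kcal/mol reverse barrier in electronic energy at B3LYP-D3/TZVP in the gas phase (above the separate products, each as the data set optimised it on its own).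

Now go through the guesses with me, item by item. On the height: the blind forecast of 48.0 kcal/mol for the barrier in electronic energy at B3LYP-D3/TZVP in the gas phase (above the separate reactants, each as the data set optimised it on its own) came out 9.2 kcal/mol too low. On the look of the saddle point: the blind forecast that the transition state would be late does not hold: the saddle point is central. On the forming bond to carbon: the blind forecast of 1.45 Å for C7-H3 at the transition state came out 0.01 Å too long, which counts as a hit. On the breaking bond at the imine carbon: the forecast of 1.35 Å for H6-C6 came out 0.17 Å too short.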